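I begin with the ring in which the bonds change, and I draw the step to find it: `CC[C:9]([CH:8]=[CH2:2])=[CH2:5].CC(=O)/[CH:4]=[CH:6]/Cl>>CC[C:9]1=[CH:8][CH2:2][C@@H:4](C(C)=O)[C@H:6](Cl)[CH2:5]1`. At the saddle point the reacting atoms form a ring of six: C2, C8, C9, C5, C6 and C4. The step drawn here, read from left to right, is a Diels-Alder reaction. I read the changes off the drawing. C2-C4 and C5-C6 are the two new bonds. C4-C6 drops to a single bond. C2-C8 and C9-C5 drop to single bonds, and C8-C9 rises to a double bond. The saddle point is endo, with acetyl as the reference group, and s-cis at the carbonyl group on C4.

The saddle point and the minima on both sides were optimised at B3LYP-D3(BJ)/def2-SVP. Every other level is a single point on those geometries. How high is the barrier at the geometry's own level? How far does the number differ at the other levels? What does the reaction energy do?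

I settle the convention now. Unless something else is named, barriers are counted from the separated molecules and given in electronic energy, in the gas phase, at B3LYP-D3(BJ)/def2-SVP. The calculation gives a 9.2 kcal/mol barrier at B3LYP-D3(BJ)/def2-SVP in the gas phase, in electronic energy, above the separated molecules. For the whole step it has a reaction energy of -48.4 kcal/mol at B3LYP-D3(BJ)/def2-SVP in the gas phase, in electronic energy, between the separate, relaxed molecules of the two sides.

Next I take the dispersion term away and keep the basis set. That level comes to a 20.3 kcal/mol barrier at B3LYP/def2-SVP//B3LYP-D3(BJ)/def2-SVP in the gas phase, in electronic energy, above the separated molecules. The whole step stands at a reaction energy of -39.5 kcal/mol at B3LYP/def2-SVP//B3LYP-D3(BJ)/def2-SVP in the gas phase, in electronic energy, between the separate, relaxed molecules of the two sides. I note the term's own share. At B3LYP-D3(BJ)/def2-SVP, in electronic energy, the D3(BJ) dispersion term lowers the barrier, counted from the separated molecules, by 11.1 kcal/mol.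

Now I restore the dispersion term and change the basis set. Here I find an 8.5 kcal/mol barrier at B3LYP-D3(BJ)/6-31G(d)//B3LYP-D3(BJ)/def2-SVP in the gas phase, in electronic energy, above the separated molecules. The step as a whole comes to a reaction energy of -48.3 kcal/mol at B3LYP-D3(BJ)/6-31G(d)//B3LYP-D3(BJ)/def2-SVP in the gas phase, in electronic energy, between the separate, relaxed molecules of the two sides. From B3LYP-D3(BJ)/def2-SVP to B3LYP-D3(BJ)/6-31G(d)//B3LYP-D3(BJ)/def2-SVP the barrier, counted from the separated molecules, moves by 0.7 kcal/mol: the two values count as about the same; both barriers are in electronic energy in the gas phase.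

I take the dispersion term away again on that basis set. The calculation now has a 19.6 kcal/mol barrier at B3LYP/6-31G(d)//B3LYP-D3(BJ)/def2-SVP in the gas phase, in electronic energy, above the separated molecules. For the whole step I write down a reaction energy of -39.5 kcal/mol at B3LYP/6-31G(d)//B3LYP-D3(BJ)/def2-SVP in the gas phase, in electronic energy, between the separate, relaxed molecules of the two sides. From B3LYP-D3(BJ)/def2-SVP to B3LYP/6-31G(d)//B3LYP-D3(BJ)/def2-SVP the barrier, counted from the separated molecules, rises by 10.4 kcal/mol; both barriers are in electronic energy in the gas phase.

Two levels remain, and I take them one at a time. The first yields a 16.0 kcal/mol barrier at M06-2X/def2-TZVP//B3LYP-D3(BJ)/def2-SVP in the gas phase, in electronic energy, above the separated molecules. Its value for the whole step is a reaction energy of -46.9 kcal/mol at M06-2X/def2-TZVP//B3LYP-D3(BJ)/def2-SVP in the gas phase, in electronic energy, between the separate, relaxed molecules of the two sides. From B3LYP-D3(BJ)/def2-SVP to M06-2X/def2-TZVP//B3LYP-D3(BJ)/def2-SVP the barrier, counted from the separated molecules, rises by 6.8 kcal/mol; both barriers are in electronic energy in the gas phase.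

The last level yields a 16.1 kcal/mol barrier at ωB97M-V/def2-TZVP//B3LYP-D3(BJ)/def2-SVP in the gas phase, in electronic energy, above the separated molecules. Its value for the whole step is a reaction energy of -49.3 kcal/mol at ωB97M-V/def2-TZVP//B3LYP-D3(BJ)/def2-SVP in the gas phase, in electronic energy, between the separate, relaxed molecules of the two sides. From B3LYP-D3(BJ)/def2-SVP to ωB97M-V/def2-TZVP//B3LYP-D3(BJ)/def2-SVP the barrier, counted from the separated molecules, rises by 6.9 kcal/mol; both barriers are in electronic energy in the gas phase.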